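Look at the molecule with me before we let anything move. The reactant is `CN(C=O)C=O`, and with its labels it reads `O=C[N:7]([CH:3]=[O:4])[CH3:9]`. You see one nitrogen, N7, carrying three groups: a methyl group whose carbon is C9, a formyl group built on C3 with its oxygen O4 and its hydrogen H3, and a further formyl group that stays untouched. H9 is one of the methyl hydrogens on C9.

What has to happen? The products are `[C-:3]#[O+:4]`, `[CH2:9]=[N:7]C=O` and `[H][H]`. N7-C3 breaks, C3-H3 breaks, and C9-H9 breaks. H9-H3 forms as the only new bond. C9-N7 rises to a double bond in the imine that remains, and C3-O4 rises to a triple bond in carbon monoxide. Trace H9, C9, N7, C3 and H3 with your finger and you have gone round a ring of five atoms, while O4 hangs outside it.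

What would you say with nothing but this drawing? The forecaster reasoned that stretching two bonds from carbon to hydrogen while also cutting an amide linkage should be very costly. It reasoned that the strong bonds of the products would pay back only near the end, so the transition state should look like the products. The forecaster thought that C3 could depart as carbon monoxide only once it had given up its hydrogen. It therefore expected C9-H9 to change ahead of N7-C3, and it expected a path in two stages through one transition state, with the pairing of the hydrogens coming before the loss of carbon monoxide.

Now we walk the path. Two conventions come along: what follows is electronic energy at B3LYP-D3(BJ)/def2-SVP in the gas phase wherever nothing else is named, with each barrier counted from the minimum at the reactant end of the path, and the bond orders are of Wiberg's kind, in the IAO basis and the charges are IAO charges.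

Where do the four bonds stand near the reactant end of the stretch? In the calculation, 3% into the stretch of the path in which the bonds change, the electronic energy at B3LYP-D3(BJ)/def2-SVP in the gas phase stands at 26.2 kcal/mol above the minimum at the reactant end of the path; H9-H3 is 1.89 Å long (bond order 0.01), C3-H3 is 1.12 Å long (0.89), C9-H9 is 1.10 Å long (0.95), N7-C3 is 1.61 Å long (0.90).

Keep your eye on the distance between the two hydrogens and on the link from nitrogen to the formyl carbon, and move on beyond the top. There, 76% into that stretch the energy stands at 83.4 kcal/mol; H9-H3 is 0.78 Å long (bond order 0.84), C3-H3 is 1.89 Å long (0.11), C9-H9 is 1.95 Å long (0.09), N7-C3 is 2.14 Å long (0.21).

Where does the top itself lie? On this scale, the transition state comes at 59% of the stretch of the path in which the bonds change. The blind forecast that the transition state would be late holds: judged by how far the bond changes have come, the transition state is late.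

How do the two bonds from carbon to hydrogen behave relative to each other? The answer is that along the path C3-H3 and C9-H9 change together. Turning to the sequence with the nitrogen link: the blind forecast that C9-H9 would change before N7-C3 along the path meets numbers that point both ways: N7-C3 is the first to lengthen, but C9-H9 has lost more of its bond order beyond the top, and neither leads by enough on every measure for a firm call. As for the number of stages, the forecast that the path would run in two stages does not hold: the path has a single stage.

How high is the top? The path's own summit gives an 89.5 kcal/mol barrier in electronic energy above the minimum at the reactant end of the path at B3LYP-D3(BJ)/def2-SVP in the gas phase. A single-point energy on the same geometries yields a 90.2 kcal/mol barrier in electronic energy above the minimum at the reactant end of the path at ωB97M-V/def2-TZVP//B3LYP-D3(BJ)/def2-SVP in the gas phase. On the height, then: the blind forecast of 78.0 kcal/mol for the barrier in electronic energy above the minimum at the reactant end of the path at B3LYP-D3(BJ)/def2-SVP in the gas phase lies 11.5 kcal/mol under the calculated value.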